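The bonds to be made in `C[C:9]#[N+:8][O-:5].CC(=O)C1=CC(=O)[CH:4]=[CH:2]C1=O>>CC(=O)C1=CC(=O)[C@@H:4]2[C:9](C)=[N:8][O:5][C@@H:2]2C1=O` are C9-C4 and O5-C2, and no bond breaks as drawn. The step drawn here, read from left to right, is a 1,3-dipolar cycloaddition of a nitrile oxide to an alkene.

The nitrile oxide is `C[C:9]#[N+:8][O-:5]`, a chain of three atoms, C9, N8 and O5, with a methyl group on C9. As drawn, C9 is triply bonded to N8, N8 carries a formal plus charge and O5 a formal minus charge. The alkene is `CC(=O)C1=CC(=O)[CH:4]=[CH:2]C1=O`, an acetyl-substituted benzoquinone: a six-membered ring holding two ketone carbonyls, with two ring atoms between them on either side. Those two pairs of ring atoms are the two carbon-carbon double bonds of the ring. One of them is C4-C2, where each carbon bears one hydrogen and stands next to a ring carbonyl. The other carries the acetyl group on the ring carbon joined to the carbonyl at C2, and a hydrogen on the ring carbon joined to the carbonyl at C4.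

In the drawn orientation, C9 of the nitrile oxide joins C4, and O5 joins C2. C9-N8 is triple on the left and double on the right, and C4-C2 drops to a single bond. The new feature of the product is a ring of five atoms, C4, C9, N8, O5 and C2, fused to the six-membered ring along C4-C2. C9 bears the methyl group and a double bond to N8, C4 and C2 each bear one hydrogen, and neither N8 nor O5 carries a formal charge.

Both barriers are electronic energies in the gas phase, counted from the separated molecules, on geometries from B3LYP-D3(BJ)/def2-SVP. The barrier of this step: 2.3 kcal/mol at B3LYP-D3(BJ)/def2-SVP; 6.7 kcal/mol at ωB97M-V/def2-TZVP; the move, +4.4 kcal/mol. In its class, 1,453 steps computed alike, the same change comes to +4.9 kcal/mol in the median and to between +3.8 kcal/mol and +5.7 kcal/mol in eight of ten: this step lies inside that span. For a next step of this class computed alike: add the class's median to the barrier at B3LYP-D3(BJ)/def2-SVP and allow for 1.1 kcal/mol: so near the sum came to the barrier at ωB97M-V/def2-TZVP in eight of ten or more of these steps. For this step too the sum came within the allowance: 7.2 kcal/mol, 0.5 kcal/mol from its barrier at ωB97M-V/def2-TZVP.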